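Exam question: what happens, bond by bond, along the path of the reaction `CO[B:1](OC)[CH2:4]/[CH:5]=[CH:3]\C.C[CH:9]=[O:7]>>CO[B:1](OC)[O:7][C@@H:9](C)[C@@H:3](C)[CH:5]=[CH2:4]`, and how high is its barrier?

Answer: two bonds have to be made, C3-C9 and B1-O7, and one has to be broken, C4-B1. Three other bonds change their order: C5-C4 rises to a double bond, C3-C5 drops to a single bond, and O7-C9 drops to a single bond.

Take the structures as drawn. In `CO[B:1](OC)[CH2:4]/[CH:5]=[CH:3]\C` B1 carries two methoxy groups and the methylene carbon C4; C4 is bonded to C5, C5 is double-bonded to C3, and C3 carries a methyl group. In `C[CH:9]=[O:7]` the carbonyl carbon C9 carries a methyl group and a hydrogen and is double-bonded to O7. In `CO[B:1](OC)[O:7][C@@H:9](C)[C@@H:3](C)[CH:5]=[CH2:4]` B1 keeps its two methoxy groups and is bonded to O7, O7 to C9, C9 to C3, and C3 to C5, with C4 now the methylene end of the C5-C4 double bond. As drawn, from left to right, this step is an allylboration of an aldehyde. The six atoms B1, O7, C9, C3, C5 and C4 form the ring of the transition state, a chair.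

Two conventions come in here. The bond orders are of Wiberg's kind, in the IAO basis. Barriers are counted from the complex of the two partners; unless something else is named they are given in electronic energy, in the gas phase, at B3LYP-D3(BJ)/def2-SVP.

Following the path from the reactant end, look at B1, O7 and C9. At 24% of the stretch of the path in which the bonds change the electronic energy at B3LYP-D3(BJ)/def2-SVP in the gas phase is 6.3 kcal/mol above the complex of the two partners, with C3-C9 at 2.76 Å (bond order 0.07), B1-O7 at 1.85 Å (0.37), C4-B1 at 1.63 Å (0.86).

How many stages does the path have? The path runs in one stage.

Where does the transition state lie? The transition state comes at 52% of the stretch of the path in which the bonds change. Judged by how far the bond changes have come, the transition state is early.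

How high is the barrier? The calculation finds a 9.3 kcal/mol barrier in electronic energy above the complex of the two partners at B3LYP-D3(BJ)/def2-SVP in the gas phase, beside a 12.0 kcal/mol barrier in electronic energy above the complex of the two partners at ωB97M-V/def2-TZVP//B3LYP-D3(BJ)/def2-SVP in the gas phase.

How do B1-O7, C3-C9 and C4-B1 compare at the transition state? At the transition state, C3-C9 is less advanced than B1-O7, and at the transition state, C4-B1 is less advanced than B1-O7.

For the lengths, turn to C3-C9, B1-O7 and C4-B1 once more. At 52% of the stretch of the path in which the bonds change the electronic energy at B3LYP-D3(BJ)/def2-SVP in the gas phase is 9.3 kcal/mol above the complex of the two partners, with C3-C9 at 2.29 Å (bond order 0.30), B1-O7 at 1.57 Å (0.67), C4-B1 at 1.73 Å (0.69). At 52% of that stretch the path is not yet at its end: the energy there lies 43.4 kcal/mol above the minimum at the product end of the path. The calculation gives a reaction energy in electronic energy between the minima at the two ends of the path at B3LYP-D3(BJ)/def2-SVP in the gas phase that comes to -34.1 kcal/mol.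

Do the bonds change together or one after the other? Along the path B1-O7 changes before C4-B1. For these two bonds, B1-O7 reaches half of its change at 42% of the stretch of the path in which the bonds change, and C4-B1 reaches half of its change at 66% of that stretch.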